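The acetamido member: `CC(=O)N[CH2:7][CH2:8][Se@@:6](C)=[O:2]>>CC(=O)N[CH:7]=[CH2:8].C[Se:6][OH:2]`. The pentafluoroethyl member: `C[Se@@:6](=[O:2])[CH2:8][CH2:7]C(F)(F)C(F)(F)F>>C[Se:6][OH:2].FC(F)(F)C(F)(F)[CH:7]=[CH2:8]`. Taken from left to right as drawn, the one reaction is a selenoxide syn elimination and so is the other.

Both reactions begin from a single selenoxide, in which Se6 bears a methyl group, O2 and the methylene carbon C8, and C8 is joined to C7, which holds H7. This one molecule stands on the left-hand side of each reaction; two molecules stand on the right-hand side. One of the two is the same in both reactions: a methyl group on Se6, with Se6 bonded to O2 and O2 to the former H7. The other is an alkene with its double bond between C7 and C8. The right-hand side has the new bond H7-O2, and C7-C8 rises to a double bond. Gone from the right-hand side are H7-C7 and C8-Se6, and the bond from Se6 to O2, drawn double on the left, is drawn single on the right. The one group changed is the group on C7: acetamido, bound through its nitrogen, in the acetamido member; pentafluoroethyl, bound through its difluorinated carbon, in the pentafluoroethyl member. On the left-hand side this group sits on C7, the atom that gives up H7; on the right-hand side it stays on C7, now an alkene carbon, with C8 a terminal methylene.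

Reaction energies are ranked with their signs, the more negative being the lower, and not ranked at 1.0 kcal/mol or less apart; one definition serves both members: right-hand side less left-hand side, taken between the separate, relaxed molecules of the two sides; the structures of reactants and products were optimised once, at B3LYP-D3(BJ)/def2-SVP, and both levels use them; neither the kind of energy nor the medium changes: each number is an electronic reaction energy in the gas phase. At B3LYP-D3(BJ)/def2-SVP the acetamido member shows a reaction energy of 0.1 kcal/mol, the pentafluoroethyl member one of 5.2 kcal/mol; the difference comes to 5.1 kcal/mol, and the lower value belongs to the acetamido member. The reaction energies at B3LYP-D3(BJ)/def2-TZVP are -0.1 kcal/mol (the acetamido member) and 4.5 kcal/mol (the pentafluoroethyl member), so that the acetamido member lies 4.6 kcal/mol lower. The pentafluoroethyl member's reaction energy less the acetamido member's equals the energy of an exchange on paper, in which the pentafluoroethyl member's reaction runs forwards and the acetamido member's backwards. Between B3LYP-D3(BJ)/def2-SVP and B3LYP-D3(BJ)/def2-TZVP the shifts in reaction energy are -0.2 kcal/mol for the acetamido member, -0.7 kcal/mol for the pentafluoroethyl member; the difference was +5.1 kcal/mol and becomes +4.6 kcal/mol: a change of 0.5 kcal/mol. Within the class (62 counted pairs from 64 reactions), 0.3 kcal/mol is the median size of a difference's change, 0.4 kcal/mol that of a reaction energy's shift; in eight pairs out of ten the change is 0.8 kcal/mol or less; 46 pairs can be ranked at B3LYP-D3(BJ)/def2-SVP, and at B3LYP-D3(BJ)/def2-TZVP the ranking is unchanged in 43, reversed in none and lost, as too close, in 3; that count includes this pair. On a further pair from this class, take the difference at B3LYP-D3(BJ)/def2-TZVP to be its value at B3LYP-D3(BJ)/def2-SVP: within 0.8 kcal/mol of that value eight times out of ten; of the 46 ranked pairs the ranking survives in 43; for a single reaction energy the median shift is 0.4 kcal/mol, above the difference's 0.3 kcal/mol yet under two times that; the 0.8 kcal/mol reflects how the differences scatter, not how accurate either level is. For this pair the rule is off by 0.5 kcal/mol, a miss within the 0.8 kcal/mol that covers eight pairs in ten; the acetamido member stays the lower member, at B3LYP-D3(BJ)/def2-SVP and at B3LYP-D3(BJ)/def2-TZVP.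

How often such an estimate holds was counted on some computed cases of the class; for further cases it may hold less often.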